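How high is the barrier when this ketone meets an iridium hydride? We put the step on the board: `CC1(C)Oc2ccc(C#N)cc2[C@H](n2ccccc2=O)[C:5]1=[O:3].[IrH+:1]<-1<-2<-3<-45(<-[NH2:6]CC[N:7]5S(=O)(=O)C)<-[c]5([c]1(C)[c]4(C)[c]3([c-]25C)C)C>>CC1(C)Oc2ccc(C#N)cc2[C@H](n2ccccc2=O)[C@@H:5]1[OH:3].[Ir+:1]<-1<-2<-3<-45([N:7](S(C)(=O)=O)CC[NH:6]5)<-[c-]5(C)[c]1([c]2(C)[c]4([c]35C)C)C`. The drawing shows a transfer of two hydrogens, one from iridium and one from nitrogen, to a carbonyl group. We look at the metal first. In the starting complex Ir1 carries pentamethylcyclopentadienyl and a mesylated ethylenediamine. On that metal sits the hydride H1, N6 of the diamine carries the proton H6, and N7 carries the mesyl group. In the drawing C5-H1 and O3-H6 form while Ir1-H1 and N6-H6 break. Both geometries and energies were taken from OrbMol v2, which is a neural network potential. The acceptor is the ketone at C5, whose carbon neighbours are a dimethyl carbon and a carbon bearing the pyridone. The whole is neutral, as the charges drawn on the metal and on its ring cancel. This is one step of the cycle, from a complex treated as already formed. The two molecules make up a single complex at the start and at the end.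

The forecaster had the drawing, the kind of step, the method and a note on the starting form, and no number. The forecaster judged H1 a good hydride donor, because the methylated ring pushed electrons onto the metal, and it reasoned that the sulfonyl group on N7 made the proton on N6 fairly acidic. It expected the ring oxygen and the pyridone nitrogen to activate the ketone, while it weighed the crowding at C5 from the dimethyl carbon and the pyridone as an offset to part of that gain. It pictured a concerted but asynchronous outer-sphere saddle point, with the hydride moving to C5 ahead of the proton moving from N6 to O3. It reasoned that a hydrogen bond between N6-H6 and O3 held the starting complex, which lowered the reference energy and lifted the barrier a little. It judged the result mildly uphill, as the amide left on the metal was unsaturated, though its nitrogen could donate to the metal and the new alcohol could hydrogen-bond to it. It expected a saddle point central to slightly late for the hydride, given a step that was nearly balanced.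

We turn to the calculation. OrbMol v2 approximates ωB97M-V/def2-TZVPD; a small network trained at this level on similar steps corrected the electronic energies. Electronic energies hold no zero-point energy, while a hydrogen moves in this step. Values are gas-phase electronic energy, counted from the starting minimum. We find an activation barrier of 20.2 kcal/mol. One arrangement and conformer of the partners was followed, and a lower one may exist. The forecast of 11.0 kcal/mol for the barrier came out 9.2 kcal/mol too low. Counted from the start, the final form is 3.9 kcal/mol higher. The guess of 3.0 kcal/mol for the end minus the start ended up 0.9 kcal/mol too low.

We follow the hydride first. C5-H1 goes from 1.22 Å at the top to 1.10 Å at the finish. For C5-H1 in the transition state the guess stood at 1.50 Å, 0.28 Å too long. At the outset Ir1-H1 is 1.59 Å, at the top 1.98 Å. The forecast of 1.74 Å for Ir1-H1 in the transition structure came out 0.24 Å too short. At the saddle point the hydride lies nearer to carbon than to the metal but still bridges both, and the proton is on the move. Then we follow the proton. At the outset N6-H6 is 1.02 Å, at the top 1.12 Å. No length is given for O3-H6 in the transition state, where the method is less sure. O3-H6 is 0.99 Å at the finish. The angle N6-H6-O3 measures 163° at the top. We finish with the carbonyl and the diamine arms. O3-C5 moves from 1.21 Å at the outset to 1.31 Å at the top and to 1.40 Å at the finish. At the top Ir1-N6 reads 2.11 Å; it is 2.16 Å at the outset and 1.99 Å at the finish. At the top Ir1-N7 is 2.07 Å; it is 2.13 Å at the outset and 2.01 Å at the finish.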